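`CO[CH:7]=[CH2:4].O=[N+]([O-])c1ccc([C:1](=[O:8])[O:2][OH:3])cc1>>CO[C@H:7]1[CH2:4][O:3]1.O=[N+]([O-])c1ccc([C:1]([OH:8])=[O:2])cc1`

`N#C[CH:7]=[CH2:4].O=[N+]([O-])c1ccc([C:1](=[O:8])[O:2][OH:3])cc1>>N#C[C@H:7]1[CH2:4][O:3]1.O=[N+]([O-])c1ccc([C:1]([OH:8])=[O:2])cc1`

As drawn, from left to right, either reaction is an epoxidation of an alkene by a peracid (the Prilezhaev reaction).

One group separates the two reactions: the methoxy member carries a methoxy group at C7, and the cyano member carries a cyano group at that atom. The alkene of the methoxy member is methyl vinyl ether, joined to C7 through the ether oxygen; the alkene of the cyano member is acrylonitrile, joined to C7 through the nitrile carbon. In each alkene, C4 is the unsubstituted methylene end of the double bond C4-C7. Both members use one oxidant, para-nitroperbenzoic acid: a benzene ring with a nitro group opposite the peroxy acid group, in which C1 bears the carbonyl oxygen O8 and the chain of O2, O3 and H3.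

In both members three bonds form and two break. The bonds C4-O3 and C7-O3 form, while O3-O2 and O3-H3 break. H3 is taken up by O8 in the new bond H3-O8. C4-C7 drops to a single bond, O2-C1 rises to a double bond, and C1-O8 drops to a single bond. C7, the seat of the changed group, is one of the two carbons that gain a bond to O3. The alkene becomes an epoxide, a three-membered ring of two carbons and one oxygen, and the peracid becomes para-nitrobenzoic acid.

A gap is called only where it is larger than 1.0 kcal/mol; both levels use one set of geometries, optimised at B3LYP-D3(BJ)/def2-SVP; for either member a barrier is the height above the separated molecules; the kind of energy and the medium stay the same throughout: electronic energy, in the gas phase. At B3LYP-D3(BJ)/def2-SVP one finds a barrier of 6.8 kcal/mol for the methoxy member and of 16.3 kcal/mol for the cyano member; the methoxy member's is the lower by 9.5 kcal/mol. The methoxy member's barrier stands at 18.4 kcal/mol and the cyano member's at 29.3 kcal/mol at ωB97M-V/def2-TZVP, a gap of 10.9 kcal/mol with the methoxy member as the lower. The barriers move by +11.6 kcal/mol for the methoxy member and by +13.0 kcal/mol for the cyano member between B3LYP-D3(BJ)/def2-SVP and ωB97M-V/def2-TZVP: the gap (the cyano member's barrier less the methoxy member's) goes from +9.5 kcal/mol to +10.9 kcal/mol and so moves by 1.4 kcal/mol. Across 474 counted pairs of 397 reactions in this class, the sizes of the moves have these medians: 11.5 kcal/mol for a barrier, 0.7 kcal/mol for a gap; for eight of ten gaps the move is 1.3 kcal/mol or less; of the 354 pairs with a called gap at B3LYP-D3(BJ)/def2-SVP the order is the same at ωB97M-V/def2-TZVP for 334, the other way round for 2 and too close to call for 18; this pair is one of those counted. If a further pair of this class is in question, the gap at ωB97M-V/def2-TZVP is estimated as the gap at B3LYP-D3(BJ)/def2-SVP, plus or minus 1.3 kcal/mol in eight cases of ten; the barriers themselves move at least twice as far: 11.5 kcal/mol in the median against 0.7 kcal/mol; the 1.3 kcal/mol comes from the spread of the gaps' moves and says nothing of the error of either level. Worked on this pair: a move of 1.4 kcal/mol, beyond the allowance of 1.3 kcal/mol; the methoxy member has the lower barrier at B3LYP-D3(BJ)/def2-SVP and at ωB97M-V/def2-TZVP alike: the order holds.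

How often such an estimate holds was counted on some computed cases of the class; for further cases it may hold less often.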